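Notes to self on the double hydrogen transfer between `N[NH:9][NH2:5]` and `[NH:4]=[C:8](N)N`. The forecaster had the two drawn structures, the products `N[CH:8](N)[NH2:4]` and `[H]/[N:5]=[N:9]/N`, and the list of bonds that change. It had no geometry, no energy and no bond order from any calculation. For naming: partner A is `N[NH:9][NH2:5]`, which bears H5, N5, H9 and N9, and partner B is `[NH:4]=[C:8](N)N`, which bears N4 and C8.

What the drawings show. H9 sits on N9 and H5 sits on N5, and these two nitrogens are neighbours. N9-H9 breaks and H9-C8 forms. N5-H5 breaks and H5-N4 forms. N9-N5 rises to a double bond, and C8-N4 drops to a single bond. The reacting atoms H9, N9, N5, H5, N4 and C8 make a ring of six at the transition state.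

Now the forecast. The forecaster pictured both hydrogens crossing in one cyclic shift. It reasoned that H5 would move like a proton between two nitrogens, and it expected that transfer to be easy. The new bond to N4 should therefore be fairly short at the saddle point. The forecaster thought that H9 would move like a hydride onto C8. It reasoned that the two amino groups on C8 would make that carbon a poor place for a hydride to land, so the new bond to carbon should stay long. On the energy balance, the forecaster argued that the cost of giving up the carbon-nitrogen double bond would be partly repaid by the new nitrogen-nitrogen double bond. It expected a reaction close to thermoneutral, and it concluded that the saddle point should sit midway along the path. For the height, the forecaster judged that the shift would be costly but still passable.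

Then the calculation. A note on terms: by bond order is meant the Wiberg bond order in the IAO basis, by charge the IAO charge, at B3LYP-D3(BJ)/def2-SVP. The geometry of the saddle point comes out as 1.47 Å for H9-C8 and 1.10 Å for H5-N4 and 1.19 Å for N9-H9 and 1.63 Å for N5-H5 at the transition state. For the proton side, H5-N4 stands at 81% of its change in bond order, and N5-H5 stands at 80% of its change in bond order. For the side at carbon, H9-C8 stands at 34% of its change in bond order, and N9-H9 stands at 32% of its change in bond order. As for the sequence, along the path H9-C8 lags behind H5-N4, and along the path H5-N4 and N5-H5 change together. Over the whole ring, on average the four forming and breaking bonds stand at 57% of their change in bond order at the transition state. The calculation also gives a synchronicity of 0.72 at the transition state, and the path has a single stage. The motion over the top has a single imaginary frequency of 938i cm-1.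

Energies next, and a note on how they are given: barriers are counted from the complex of the two partners; unless something else is named they are given in electronic energy, in the gas phase, at ωB97M-V/def2-TZVP//B3LYP-D3(BJ)/def2-SVP. The calculation gives a barrier of 53.7 kcal/mol in electronic energy above the complex of the two partners at ωB97M-V/def2-TZVP//B3LYP-D3(BJ)/def2-SVP in the gas phase. From one end of the path to the other it gives a reaction energy of 0.8 kcal/mol in electronic energy between the minima at the two ends of the path at ωB97M-V/def2-TZVP//B3LYP-D3(BJ)/def2-SVP in the gas phase. How is the cost split between the two molecules? The 73.1 kcal/mol of electronic energy to distort partner A, the 23.1 kcal/mol of electronic energy to distort partner B and the electronic interaction energy of -66.0 kcal/mol between them add up to the barrier of 30.2 kcal/mol in electronic energy above the separated molecules at B3LYP-D3(BJ)/def2-SVP in the gas phase.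

Verdicts, item by item. On the bond to carbon: the blind forecast of 1.45 Å for H9-C8 at the transition state came out 0.02 Å too short, which counts as a hit. On the bond to N4: the forecast of 1.25 Å for H5-N4 came out 0.15 Å too long, which counts as a hit. On where the saddle point lies: the blind forecast that the transition state would be central holds: the saddle point is central. On the height: the blind forecast of 31.0 kcal/mol for the barrier in electronic energy above the complex of the two partners at ωB97M-V/def2-TZVP//B3LYP-D3(BJ)/def2-SVP in the gas phase came out 22.7 kcal/mol too low.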